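Question: for the addition of `[CH:4]#[C:3]Br` to `[CH2:9]=[N+:7]([O-:6])C(C)(C)C`, which numbers can each be quoted as the barrier of the one saddle point, and how do they differ by kind of energy?

At the transition state the reacting atoms C9, N7, O6, C4 and C3 form a ring of five atoms. In the starting material `CC(C)(C)[N+:7](=[CH2:9])[O-:6]`, N7 carries a formal positive charge and a tert-butyl group, O6 carries a formal negative charge, and C9 is a methylene end. In `Br[C:3]#[CH:4]`, C3 bears the bromine and C4 bears a hydrogen. Two bonds form: C9-C3 closes at the carbon with the bromine, and O6-C4 closes at the other alkyne carbon. C9-N7 drops to a single bond. The triple bond between the alkyne carbons ends as the double bond of the product `CC(C)(C)[N:7]1[CH2:9][C:3](Br)=[CH:4][O:6]1`.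

How high is the climb to this saddle point, and what does each change in the kind of energy do to it? A convention is needed at this point: what follows is electronic energy at ωB97M-V/def2-TZVP on geometries from B3LYP-D3(BJ)/def2-SVP in the gas phase wherever nothing else is named, with each barrier counted from the separated molecules.

The bare starting figure from the calculation is a barrier of 12.0 kcal/mol in electronic energy above the separated molecules at ωB97M-V/def2-TZVP//B3LYP-D3(BJ)/def2-SVP in the gas phase. As for vibrations at rest, going from electronic energy to electronic energy with zero-point energy at B3LYP-D3(BJ)/def2-SVP in the gas phase raises the barrier, counted from the separated molecules, by 1.1 kcal/mol. With that correction the computed value is a barrier of 13.1 kcal/mol in electronic energy with zero-point energy above the separated molecules at ωB97M-V/def2-TZVP//B3LYP-D3(BJ)/def2-SVP in the gas phase. Thermal terms come next: going from electronic energy to enthalpy at B3LYP-D3(BJ)/def2-SVP in the gas phase moves the barrier, counted from the separated molecules, by 0.5 kcal/mol, which counts as about the same. The saddle point then shows a barrier of 12.5 kcal/mol in enthalpy above the separated molecules at ωB97M-V/def2-TZVP//B3LYP-D3(BJ)/def2-SVP in the gas phase.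

The free energy of activation is the difference in free energy between the transition state and the chosen starting point, and it is the quantity that enters a rate expression.

For this step, going from electronic energy to free energy (harmonic, 1 atm) at B3LYP-D3(BJ)/def2-SVP in the gas phase raises the barrier, counted from the separated molecules, by 12.0 kcal/mol. The harmonic treatment yields a barrier of 24.0 kcal/mol in free energy (harmonic, 1 atm) above the separated molecules at ωB97M-V/def2-TZVP//B3LYP-D3(BJ)/def2-SVP in the gas phase. What does another treatment of the low modes do? With it the result is a barrier of 24.7 kcal/mol in free energy (low modes after Grimme, 1 atm) above the separated molecules at ωB97M-V/def2-TZVP//B3LYP-D3(BJ)/def2-SVP in the gas phase. What does the standard state do? The harmonic variant then has a barrier of 22.1 kcal/mol in free energy (harmonic, 1 M) above the separated molecules at ωB97M-V/def2-TZVP//B3LYP-D3(BJ)/def2-SVP in the gas phase. With both changes in place, the same saddle point carries a barrier of 22.8 kcal/mol in free energy (low modes after Grimme, 1 M) above the separated molecules at ωB97M-V/def2-TZVP//B3LYP-D3(BJ)/def2-SVP in the gas phase.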